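`CC[N:8]=[N+:4]=[N-:7].C[C:9]#[C:5]c1ccco1`

How much of the climb to a triazole ring depends on the group that an azide carries on N8?

To ask that properly, the reaction has to be drawn. Take the ethyl member: `CC[N:8]=[N+:4]=[N-:7].C[C:9]#[C:5]c1ccco1>>CC[n:8]1[n:4][n:7][c:9](C)[c:5]1-c1ccco1`. What can be read from this drawing alone? Two bonds form, N8-C5 and N7-C9, and no bond is drawn as breaking. The azide is a chain of three nitrogens, N8, N4 and N7, with a positive formal charge on N4 and a negative one on N7. The two ends of the chain, N8 and N7, each take up one new bond, while N4 in the middle takes up none. The partner is the alkyne `C[C:9]#[C:5]c1ccco1`, the same molecule in every member. Its carbons are different: C5 carries the furan ring and C9 carries a methyl group. The labels say which atom meets which, N8 with C5 and N7 with C9. The five atoms N8, N4, N7, C9 and C5 make up the ring of the product `CC[n:8]1[n:4][n:7][c:9](C)[c:5]1-c1ccco1`, which as drawn has no formal charges. In that product the group on N8 and the furan ring stand on neighbouring ring atoms. In the ethyl, allyl and methyl members, the calculation has the reacting atoms in a ring of five atoms at the transition state.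

What differs from member to member? Only the group on N8, and N8 is itself one of the atoms that take up a new bond. The ethyl member starts from `CC[N:8]=[N+:4]=[N-:7]`, the vinyl member from `C=C[N:8]=[N+:4]=[N-:7]`, the allyl member from `C=CC[N:8]=[N+:4]=[N-:7]` and the methyl member from `C[N:8]=[N+:4]=[N-:7]`. As drawn, these fall into three sorts. In the vinyl member, the carbon bonded to N8 is itself part of a carbon-carbon double bond. In the allyl member, one saturated carbon stands between N8 and that double bond. The ethyl and methyl members have saturated groups, with a chain of two carbons in one and a single carbon in the other.

Three things have to be known: how high each barrier is, whether the energy of the whole reaction moves with it, and how the two new bonds stand at the top of the climb. Does a double bond right beside N8 change the barrier? Does a saturated carbon in between change the answer?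

A barrier has meaning only with its zero and its method named. What follows is electronic energy at ωB97M-V/def2-TZVP on geometries from B3LYP-D3(BJ)/def2-SVP in the gas phase, with each barrier counted from the separated molecules, wherever nothing else is named.

The drawings invite one comparison straight away, a saturated group against the group with the double bond on N8. The barrier in electronic energy above the separated molecules at ωB97M-V/def2-TZVP//B3LYP-D3(BJ)/def2-SVP in the gas phase for the ethyl member, 19.6 kcal/mol, is lower than that for the vinyl member, 21.1 kcal/mol. What about the group with the intervening carbon, set beside the smallest saturated group? Here the barrier in electronic energy above the separated molecules at ωB97M-V/def2-TZVP//B3LYP-D3(BJ)/def2-SVP in the gas phase for the allyl member, 19.6 kcal/mol, and that for the methyl member, 20.5 kcal/mol, are about the same. How wide is the whole spread? The four members cover a range of 1.5 kcal/mol between the lowest and the highest value of the barrier in electronic energy above the separated molecules at ωB97M-V/def2-TZVP//B3LYP-D3(BJ)/def2-SVP in the gas phase in the series. The same transition states also carry a second energy, with a range of 1.2 kcal/mol between the lowest and the highest value of the barrier in electronic energy above the separated molecules at B3LYP-D3(BJ)/def2-SVP in the gas phase in the series.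

One quantity at a time, then. Does the energy of the overall reaction move from member to member along with the barrier? The products have to be looked at for this. In `C=C[n:8]1[n:4][n:7][c:9](C)[c:5]1-c1ccco1` the double bond of the group stands directly on the ring atom N8, and in `C=CCn1nnc(C)c1-c1ccco1` one saturated carbon lies between them. The calculation ranks the four reactions this way: in rising order of the reaction energy in electronic energy between the separate, relaxed molecules of the two sides at ωB97M-V/def2-TZVP//B3LYP-D3(BJ)/def2-SVP in the gas phase: the ethyl member, -74.8 kcal/mol, and the methyl member, -74.8 kcal/mol, and the allyl member, -74.5 kcal/mol, about the same; the vinyl member, -70.0 kcal/mol.

Now the transition state itself. Two bonds are forming there, and nothing in the drawing says that they form evenly. How long is each one in the saturated members? N7-C9 at the transition state of the ethyl member, 2.12 Å, is shorter than N8-C5, 2.26 Å, and N8-C5 at the transition state of the methyl member, 2.23 Å, is longer than N7-C9, 2.14 Å. And in the two groups that hold a double bond? N8-C5 at the transition state of the vinyl member, 2.27 Å, is longer than N7-C9, 2.11 Å, and N8-C5 at the transition state of the allyl member, 2.24 Å, is longer than N7-C9, 2.13 Å.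

A distance says where two atoms stand. It leaves open how much of the bond exists yet, and that needs a measure of its own. Here by bond order is meant the Wiberg bond order in the IAO basis, at B3LYP-D3(BJ)/def2-SVP. Which of the two new bonds has come further in the ethyl member? N8-C5 has made 20% of its change in bond order at the transition state of the ethyl member, and N7-C9 has made 23% of its change in bond order. The verdict on that pair comes from the calculation: at the transition state of the ethyl member, N7-C9 and N8-C5 are about equally far along. Does the group with the double bond on N8 open a gap between the two bonds? N8-C5 has made 20% of its change in bond order at the transition state of the vinyl member, and N7-C9 has made 24% of its change in bond order. For this pair, N7-C9 and N8-C5 are about equally far along at the transition state of the vinyl member. The allyl member has to be checked too. N8-C5 has made 20% of its change in bond order at the transition state of the allyl member, and N7-C9 has made 23% of its change in bond order. Again, at the transition state of the allyl member, N7-C9 and N8-C5 are about equally far along. That leaves the methyl member. N8-C5 has made 21% of its change in bond order at the transition state of the methyl member, and N7-C9 has made 22% of its change in bond order. For this last pair, N7-C9 and N8-C5 are about equally far along at the transition state of the methyl member.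

One question remains: where on the path do these four saddle points stand? In the calculation, the transition state is early in all four members.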